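What does replacing the 3-furyl group of the aldehyde by a dimethylcarbamoyl group do to the barrier and the transition state of this ring closure?

The two reactions are drawn as `FC(F)(F)[C:1]([CH:4]=[CH2:3])=[CH2:5].c1cc(C[CH:9]=[O:6])co1>>FC(F)(F)[C:1]1=[CH:4][CH2:3][C@H:9](Cc2ccoc2)[O:6][CH2:5]1` for the 3-furyl member and `FC(F)(F)[C:1]([CH:4]=[CH2:3])=[CH2:5].CN(C)C(=O)C[CH:9]=[O:6]>>CN(C)C(=O)C[C@H:9]1[CH2:3][CH:4]=[C:1](C(F)(F)F)[CH2:5][O:6]1` for the dimethylcarbamoyl member. Both use the diene `[CH2:3]=[CH:4][C:1](=[CH2:5])C(F)(F)F`, which carries a trifluoromethyl group on C1 and has C3 and C5 as its two ends. The aldehydes are `[O:6]=[CH:9]Cc1ccoc1` and `CN(C)C(=O)C[CH:9]=[O:6]`, and C9 and O6 are their reacting atoms. Two bonds form, C3-C9 and C5-O6, and a ring of six atoms closes. In the drawing, C9-O6 drops to a single bond, C3-C4 drops to a single bond, C1-C5 drops to a single bond, and C4-C1 rises to a double bond. The group that differs touches none of these atoms directly. It sits on the methylene carbon joined to C9, next to an atom that gains a bond.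

The forecaster reasoned that the empty orbital of the aldehyde would drive the reaction and that a more electrophilic C9 would help most. The forecaster judged the dimethylcarbamoyl group to be a withdrawing amide carbonyl that would pull density from C9 through the methylene carbon. It reasoned that this pull should ease the forming C3-C9 bond and should stabilise negative charge on O6. The 3-furyl group was expected to act like an ordinary aryl-methyl substituent, essentially neutral toward the carbonyl. The forecaster concluded that the dimethylcarbamoyl member would have the lower barrier. The forecaster reasoned that the saturated carbon in between would weaken the effect on the gap.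

Unless something else is named, barriers are counted from the separated molecules and given in electronic energy, in the gas phase, at ωB97M-V/def2-TZVP//B3LYP-D3(BJ)/def2-SVP. The members are compared by their exo transition states, and the endo ones are left out. The blind forecast that the dimethylcarbamoyl member would have the lower barrier holds: the barrier in electronic energy above the separated molecules at ωB97M-V/def2-TZVP//B3LYP-D3(BJ)/def2-SVP in the gas phase for the dimethylcarbamoyl member, 21.5 kcal/mol, is lower than that for the 3-furyl member, 23.5 kcal/mol. For the size of the gap, the blind forecast of 1.5 kcal/mol for the gap by which the dimethylcarbamoyl member would lie below the other, both barriers taken in electronic energy above the separated molecules at ωB97M-V/def2-TZVP//B3LYP-D3(BJ)/def2-SVP in the gas phase, came out 0.5 kcal/mol too small, which counts as a hit. Set side by side in the calculation, the barrier in electronic energy above the separated molecules at ωB97M-V/def2-TZVP//B3LYP-D3(BJ)/def2-SVP in the gas phase of the 3-furyl member lies 2.0 kcal/mol above that of the dimethylcarbamoyl member.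

Now the transition states. The group stands one carbon from C9. The bond to ask about is C3-C9, and then C5-O6. The bond orders are of Wiberg's kind, in the IAO basis, at B3LYP-D3(BJ)/def2-SVP. The two members are about the same in the C3-C9 distance, the C5-O6 distance, the share of its change in bond order that C3-C9 has made and the share of its change in bond order that C5-O6 has made, all at the transition state. As for the position along the path, the transition state is central in both members.

The step ends at the products, and the reaction energy in electronic energy between the separate, relaxed molecules of the two sides at ωB97M-V/def2-TZVP//B3LYP-D3(BJ)/def2-SVP in the gas phase for the 3-furyl member, -30.5 kcal/mol, is higher than that for the dimethylcarbamoyl member, -31.7 kcal/mol. The method behind the geometries gives its own pair of barriers, and the barrier in electronic energy above the separated molecules at B3LYP-D3(BJ)/def2-SVP in the gas phase for the dimethylcarbamoyl member, 15.3 kcal/mol, is lower than that for the 3-furyl member, 18.4 kcal/mol.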